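`COC[C:4]#[N+:9][N-:2]/[C:3](OC)=[N:6]/C`

How high is the barrier to making the bond C4-N6 in `COC[C:4]#[N+:9][N-:2]/[C:3](OC)=[N:6]/C>>COC[c:4]1[n:6](C)[c:3](OC)[n:2][n:9]1`? As drawn, from left to right, this step is a ring closure of an N-imidoyl nitrile imine to a 4H-1,2,4-triazole. C4-N6 is the one bond that forms, between the terminal carbon C4 of the nitrile imine and the imine nitrogen N6. C4-N9, a triple bond in the reactant, is a double bond in the product when the ring is drawn with alternating bonds. C3-N6 drops to a single bond, and N2-C3 rises to a double bond. In the open-chain reactant N9 bears the formal positive charge and N2 the formal negative charge, and the chain runs from C4 through N9 and N2 to C3 and on to N6. C4 carries a methoxymethyl group, C3 a methoxy group and N6 a methyl group. The new ring has five members, C4, N6, C3, N2 and N9, and the formal charges are gone: N6 now bears C4, C3 and its methyl group. Geometries from B3LYP-D3(BJ)/def2-SVP; on them electronic energies in the gas phase, barriers from the reactant at its lowest located minimum. The barrier of this step: 6.3 kcal/mol at B3LYP-D3(BJ)/def2-SVP; 5.9 kcal/mol at B3LYP-D3(BJ)/def2-TZVP; the move, -0.4 kcal/mol. The moves of 65 steps computed alike in its class have the median -0.2 kcal/mol; eight of ten moves range from -0.5 kcal/mol to +0.2 kcal/mol: this step lies inside that span. At -0.2 kcal/mol the class's median move adds little, so the allowance matters most; for a next step of this class computed alike, add the class's median to its barrier at B3LYP-D3(BJ)/def2-SVP and allow 0.4 kcal/mol either way for the barrier at B3LYP-D3(BJ)/def2-TZVP: it held in eight of ten or more of these steps. Before anything is added, this step's two barriers stand 0.4 kcal/mol apart; with the median added the sum reads 6.1 kcal/mol and misses by 0.2 kcal/mol: within the allowance. This step is one of the 65 steps counted.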